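What the forecaster could see was a drawing: the two molecules, the bonds that change, the level of theory and the medium; it saw no energy, no length and no charge from the calculation. The step on the page is `Fc1ccc([C:6]([CH:8]=[CH2:2])=[CH2:4])cc1.O=[N+]([O-])[CH:9]=[CH2:5]>>O=[N+]([O-])[C@H:9]1[CH2:4][C:6](c2ccc(F)cc2)=[CH:8][CH2:2][CH2:5]1`. The step drawn here, read from left to right, is a Diels-Alder reaction. Partner A is `[CH2:2]=[CH:8][C:6](=[CH2:4])c1ccc(F)cc1`, which bears C2, C4, C6 and C8, and partner B is `[CH2:5]=[CH:9][N+](=O)[O-]`, which bears C5 and C9.

Reading the drawing as any bench chemist would, C2 and C4 are the two ends of the diene chain, and C5 and C9 are the two carbons of the alkene. The nitro group stands on C9 and the fluorophenyl group stands on C6. Two bonds form, C2-C5 and C4-C9, and the product has a six-membered ring. C8-C6 rises to a double bond, while C2-C8, C6-C4 and C5-C9 each drop to a single bond.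

From that drawing the forecaster reasoned that the nitro group would turn the alkene into a strong electron acceptor. It expected the aryl group on C6 to make the diene a donor. The forecaster thought that C5 would be the most electrophilic carbon of the alkene. It thought that C4 would be the most nucleophilic end of the diene. The forecaster judged the drawn pairing to be short of the best one. It still expected C2-C5 to be the tighter bond at the transition state because C5 should be open to attack. It reasoned that C9 would keep some anionic character, so C4-C9 should stay much longer. The forecaster reasoned that the mismatch would push the barrier up, and it thought that the strongly activated alkene would hold the barrier down. Both new bonds should still be long at the transition state, so the forecaster pictured an early transition state.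

Now to the calculation, and to the shape of the route between the two sides. The path runs in one stage. The optimised transition state has C2-C5 at 2.14 Å at the transition state; the forecast of 2.12 Å for C2-C5 was 0.02 Å too short, which counts as a hit. At the C4 end of the diene, the same structure has C4-C9 at 2.43 Å. The forecast of 2.48 Å for C4-C9 was 0.05 Å too long, which counts as a hit. For scale, the finished ring has C2-C5 at 1.53 Å at the product end of the path and C4-C9 at 1.52 Å.

How far have the bonds come at the top of the climb? Charges are IAO charges and bond orders are Wiberg bond orders in the IAO basis, at B3LYP-D3(BJ)/def2-SVP. The two new bonds show C2-C5 with a bond order of 0.41 at the transition state and C4-C9 with a bond order of 0.25. The three bonds drawn double in the reactants give C2-C8 with a bond order of 1.50, C6-C4 with a bond order of 1.54 and C5-C9 with a bond order of 1.48. The drawn single bond of the diene carries C8-C6 with a bond order of 1.29. Put as progress, C2-C5 has made 40% of its change in bond order, and C4-C9 has made 24% of its change in bond order. The two forming bonds have made 32% of their change in bond order on average. The pair of new bonds comes with a synchronicity of 0.76 at the transition state. The blind forecast that the transition state would be early holds: this is an early transition state.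

Which pair of frontier orbitals lies closer? The gap from the HOMO of partner A to the LUMO of partner B at B3LYP-D3(BJ)/def2-SVP, 3.6 eV, is smaller than the gap from the HOMO of partner B to the LUMO of partner A at B3LYP-D3(BJ)/def2-SVP, 6.9 eV. Charge moves between the molecules as well: partner A has given up 0.15 e of charge at the transition state, and partner B has taken up 0.15 e of charge at the transition state.

Then comes the cost, which is what a chemist planning the reaction wants to see. For the energies, here the level is ωB97M-V/def2-TZVP//B3LYP-D3(BJ)/def2-SVP in the gas phase, energies are told in electronic energy and a barrier is measured from the separated molecules, save where something else is named. Getting the diene into shape takes 16.5 kcal/mol of electronic energy to distort partner A into its transition-state shape at B3LYP-D3(BJ)/def2-SVP in the gas phase. The alkene partner asks for 9.1 kcal/mol of electronic energy to distort partner B into its transition-state shape at B3LYP-D3(BJ)/def2-SVP in the gas phase. Against that bill stands an electronic interaction energy of -20.8 kcal/mol between the two distorted partners at the transition state at B3LYP-D3(BJ)/def2-SVP in the gas phase. The ring closure as a whole comes to a -52.3 kcal/mol reaction energy between the separate, relaxed molecules of the two sides, in electronic energy at ωB97M-V/def2-TZVP//B3LYP-D3(BJ)/def2-SVP in the gas phase. For the climb itself, the calculation first offers a 4.7 kcal/mol barrier above the separated molecules, in electronic energy at B3LYP-D3(BJ)/def2-SVP in the gas phase. The second figure for the climb is a 13.1 kcal/mol barrier above the separated molecules, in electronic energy at ωB97M-V/def2-TZVP//B3LYP-D3(BJ)/def2-SVP in the gas phase. The blind forecast of 14.0 kcal/mol for the barrier in electronic energy above the separated molecules at ωB97M-V/def2-TZVP//B3LYP-D3(BJ)/def2-SVP in the gas phase was 0.9 kcal/mol too high, which counts as a hit.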